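Look at what sits around the reacting atoms in `C[C@:5]1(c2cccc(C#N)c2)[CH:1]=[CH:2][O:4]1>>C/[C:5](c1cccc(C#N)c1)=[CH:1]/[CH:2]=[O:4]`. C5 is the ring carbon bonded to O4, and it also carries a methyl group and a benzene ring with a cyano group meta to the point of attachment. C1 sits next to C5 and holds one hydrogen; C2 sits next to O4 and also holds one hydrogen, and those two carbons share the ring's double bond. The ring of the starting material has four atoms. Reading across the arrow, O4-C5 breaks, O4-C2 rises to a double bond, C1-C5 rises to a double bond and C2-C1 drops to a single bond. That leaves an aldehyde at one end of the chain and a double bond out to the carbon with the methyl group and the aryl ring. C5 carries a double bond on the right of the arrow, so the stereocentre drawn on the left is gone.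

As drawn, from left to right, this step is a four-electron ring opening of a 2H-oxete.

What I want to know is simple enough. How high is the climb, and which number do I write down for it? From where is it counted? How far does it move when the same structures are scored by another method? And where does the step end?

To put a number on it, barriers are counted from the reactant at its lowest located minimum; unless something else is named they are given in electronic energy, in the gas phase, at ωB97M-V/def2-TZVP//B3LYP-D3(BJ)/def2-SVP. The ring opening costs a barrier of 26.7 kcal/mol in electronic energy above the reactant at its lowest located minimum at ωB97M-V/def2-TZVP//B3LYP-D3(BJ)/def2-SVP in the gas phase.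

One molecule goes in, so there are no separated partners to count from. The path has a starting point of its own, though: the minimum at its reactant end. From that point the climb comes to a barrier of 26.7 kcal/mol in electronic energy above the minimum at the reactant end of the path at ωB97M-V/def2-TZVP//B3LYP-D3(BJ)/def2-SVP in the gas phase.

Now keep the structures and change the method that scores them. With the saddle point and the minima on both sides kept as optimised at B3LYP-D3(BJ)/def2-SVP, the barrier in electronic energy above the reactant at its lowest located minimum in the gas phase comes to 22.3 kcal/mol at B3LYP-D3(BJ)/def2-SVP, 22.1 kcal/mol at B3LYP/6-31G(d), 24.5 kcal/mol at PBE0-D3(BJ)/def2-TZVP, 28.4 kcal/mol at ωB97X-D/def2-SVP and 26.7 kcal/mol at ωB97M-V/def2-TZVP.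

I read that list against the method that made the geometries, one entry at a time. Set against B3LYP-D3(BJ)/def2-SVP, B3LYP/6-31G(d)//B3LYP-D3(BJ)/def2-SVP moves the barrier, counted from the reactant at its lowest located minimum, by 0.2 kcal/mol, which counts as about the same, both in electronic energy in the gas phase. And the next entry? Set against B3LYP-D3(BJ)/def2-SVP, PBE0-D3(BJ)/def2-TZVP//B3LYP-D3(BJ)/def2-SVP raises the barrier, counted from the reactant at its lowest located minimum, by 2.2 kcal/mol, both in electronic energy in the gas phase. And the one after it? Set against B3LYP-D3(BJ)/def2-SVP, ωB97X-D/def2-SVP//B3LYP-D3(BJ)/def2-SVP raises the barrier, counted from the reactant at its lowest located minimum, by 6.2 kcal/mol, both in electronic energy in the gas phase.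

That leaves the end of the step, the open-chain aldehyde. The step delivers a reaction energy of -20.6 kcal/mol in electronic energy between the minima at the two ends of the path at ωB97M-V/def2-TZVP//B3LYP-D3(BJ)/def2-SVP in the gas phase. It also shows a reaction energy of -25.8 kcal/mol in electronic energy between the minima at the two ends of the path at B3LYP-D3(BJ)/def2-SVP in the gas phase.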